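Which number do I quote as "the barrier" of `[F:4][C:3][Cl:7].CC(C)(C)[SiH3:5]>>CC(C)(C)[SiH2:5][C@@H:3]([F:4])[Cl:7]`?

Start with the bonds that have to be made and broken. C3-Si5 forms, C3-H5 forms, and Si5-H5 breaks. Two bonds form and one breaks, and all three run among the same three atoms: C3, Si5 and H5. In `[F:4][C:3][Cl:7]`, C3 carries F4 and Cl7 alone. In `CC(C)(C)[SiH3:5]`, Si5 carries a tert-butyl group and three hydrogens, and H5 is one of those three. In `CC(C)(C)[SiH2:5][C@@H:3]([F:4])[Cl:7]`, C3 carries F4, Cl7, Si5 and the former H5, while Si5 keeps its tert-butyl group and its two other hydrogens. Two molecules go in and one comes out.

The step drawn here, read from left to right, is an insertion of a singlet carbene into the Si-H bond of a hydrosilane.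

Several correct numbers belong to the one saddle point of this step, and what varies is how we count its height. How high does it stand in bare electronic energy? Where does it stand once zero-point energy joins in, and then enthalpy? What becomes of it in free energy? Do the treatment of the low modes and the standard state move it?

We need a convention to begin from: the setting, unless another is named: electronic energy, ωB97M-V/def2-TZVP//B3LYP-D3(BJ)/def2-SVP, the gas phase, with a barrier measured from the separated molecules. The saddle point has a barrier that comes to 6.1 kcal/mol above the separated molecules, in electronic energy at ωB97M-V/def2-TZVP//B3LYP-D3(BJ)/def2-SVP in the gas phase.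

Next comes the zero-point energy, and with it we arrive at a barrier that comes to 7.2 kcal/mol above the separated molecules, in electronic energy with zero-point energy at ωB97M-V/def2-TZVP//B3LYP-D3(BJ)/def2-SVP in the gas phase. Counted as a shift, the barrier, counted from the separated molecules, rises by 1.1 kcal/mol when electronic energy with zero-point energy takes the place of electronic energy at B3LYP-D3(BJ)/def2-SVP in the gas phase.

Enthalpy is the next term on the ladder, and the step has a barrier that comes to 6.6 kcal/mol above the separated molecules, in enthalpy at ωB97M-V/def2-TZVP//B3LYP-D3(BJ)/def2-SVP in the gas phase. Set beside the electronic value, the barrier, counted from the separated molecules, moves by 0.5 kcal/mol when enthalpy takes the place of electronic energy at B3LYP-D3(BJ)/def2-SVP in the gas phase: the two values count as about the same.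

Now we turn to free energy, and the harmonic treatment comes first: the step has a barrier that comes to 18.8 kcal/mol above the separated molecules, in free energy (harmonic, 1 atm) at ωB97M-V/def2-TZVP//B3LYP-D3(BJ)/def2-SVP in the gas phase. As a shift, the barrier, counted from the separated molecules, rises by 12.7 kcal/mol when free energy (harmonic, 1 atm) takes the place of electronic energy at B3LYP-D3(BJ)/def2-SVP in the gas phase.

The soft vibrations can be handled another way. The treatment of low modes after Grimme gives each vibration an entropy lying between that of a harmonic oscillator and that of a free rotor, closer to the rotor the softer the vibration, while zero-point energy and enthalpy stay harmonic.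

With that treatment we reach a barrier that comes to 19.3 kcal/mol above the separated molecules, in free energy (low modes after Grimme, 1 atm) at ωB97M-V/def2-TZVP//B3LYP-D3(BJ)/def2-SVP in the gas phase.

The last term on the ladder is the standard state. Back in the harmonic treatment, the other standard state gives a barrier that comes to 16.9 kcal/mol above the separated molecules, in free energy (harmonic, 1 M) at ωB97M-V/def2-TZVP//B3LYP-D3(BJ)/def2-SVP in the gas phase. With the low modes treated after Grimme on that same standard state, the step has a barrier that comes to 17.4 kcal/mol above the separated molecules, in free energy (low modes after Grimme, 1 M) at ωB97M-V/def2-TZVP//B3LYP-D3(BJ)/def2-SVP in the gas phase.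

That leaves the far end of the path: where does the step lead?

The step has a reaction energy of -66.9 kcal/mol between the minima at the two ends of the path, in electronic energy at ωB97M-V/def2-TZVP//B3LYP-D3(BJ)/def2-SVP in the gas phase.

The path shows a reaction energy of -68.4 kcal/mol between the minima at the two ends of the path, in electronic energy at B3LYP-D3(BJ)/def2-SVP in the gas phase.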